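I take the step as drawn: `O=C1C[C@H]([N:7](CCC[CH2:2][Br:8])C2CCN(c3ccc(C(F)(F)F)cn3)CC2)C(=O)N1c1ccc(F)cc1>>O=C1C[C@H]([N+:7]2(C3CCN(c4ccc(C(F)(F)F)cn4)CC3)CCC[CH2:2]2)C(=O)N1c1ccc(F)cc1.[Br-:8]`. The forecaster thought of charge at the first look. It reasoned that a neutral molecule should give a cation and a bromide anion. The step is a ring closure in which an amine drives out bromide from its own chain.

I read the drawing myself now. N7 bears three carbons: the end of the chain, a carbon of a six-membered ring, and a carbon of the five-membered imide ring. C2 sits at the far end of the chain and holds Br8. I count two changes. N7-C2 forms. C2-Br8 breaks. The product has a new five-membered ring around the charged nitrogen.

Back to the forecaster. It reasoned that separating the charges would be costly. It expected only the attraction between the departing bromide and the growing cation to offset that cost. It expected the chain to bend the approach somewhat, at a small price. It thought the neighbouring imide would pull electron density from the lone pair of N7 and raise the barrier. It argued that a large molecule could spread the cationic charge and lower the barrier. It expected the departing bromide to touch nearby carbon-hydrogen bonds, and that contact should help too. It judged bromide a good leaving group. The forecaster concluded with one figure for the barrier and one length for each changing bond. It expected a late transition state. C2-Br8 should be stretched beyond its normal length there. N7-C2 should be fairly short at that point and longer than a finished ammonium bond. The forecaster thought the ring constraint would keep N7-C2 from getting any shorter.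

I leave the forecast there and turn to the calculation. OrbMol v2 (a neural network potential) supplied the energies and structures. Gas-phase electronic energy is meant, measured from the starting minimum, save where noted.

How high is the climb? The computation gives a barrier that comes to 32.2 kcal/mol. The blind forecast of 26.0 kcal/mol for the barrier came out 6.2 kcal/mol too low. For the two sides of the step I note a reaction energy of 9.1 kcal/mol between the two end minima, where the products lie together as an ion pair. The barrier rests on a single initial conformer.

Now the bonds, one at a time. GFN2-xTB provided the bond orders, of Wiberg's kind.

I take C2-Br8 now. The reactant has C2-Br8 at 1.95 Å at the path's reactant end. The optimised saddle point shows C2-Br8 of length 2.56 Å in the transition state. The guess of 2.65 Å for C2-Br8 lay 0.09 Å too long. I also record a C2-Br8 bond order of 0.51.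

I move on to N7-C2. The product has an N7-C2 separation of 1.53 Å at the end of the path. For the saddle point I write down an N7-C2 bond order of 0.36 at the saddle. Its geometry gives N7-C2 measuring 1.98 Å in the transition structure. The forecast of 2.05 Å for N7-C2 turned out 0.07 Å too long. The potential was trained to match ωB97M-V in def2-TZVPD. The uphill reaction energy belongs to the gas phase. A polar solvent stabilises the ammonium and bromide ions, and there such a ring closure runs downhill.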